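`COC(=O)C[C:3]#[N+:4][S-:9].c1cc([C:1]#[CH:5])ccn1>>COC(=O)C[c:3]1[n:4][s:9][cH:5][c:1]1-c1ccncc1`

`COC(=O)C[C:3]#[N+:4][S-:9].FC(F)(F)[C:1]#[CH:5]>>COC(=O)C[c:3]1[n:4][s:9][cH:5][c:1]1C(F)(F)F`

Read from left to right, both reactions drawn here are of one class: each is a 1,3-dipolar cycloaddition of a nitrile sulfide to an alkyne.

The same nitrile sulfide enters both the 4-pyridyl member and the trifluoromethyl member. In this molecule a methyl ester group is joined through a methylene carbon to C3, C3 is triply bonded to N4, and N4 is bonded to S9; N4 carries a positive formal charge and S9 a negative one. The partner in each reaction is a terminal alkyne with the triple bond C1-C5, in which C5 bears a hydrogen and C1 bears a substituent. Two bonds form in both reactions: C3-C1 and S9-C5. No bond breaks as drawn: C3 stays bonded to N4, N4 to S9, and C1 to C5. The one group that is changed is the substituent on C1, an atom of the new bond C3-C1 and the direct neighbour of C5. In the 4-pyridyl member this substituent is a pyridine ring, joined through the ring carbon opposite its nitrogen; in the trifluoromethyl member it is a carbon bearing three fluorines. Each product contains a five-membered ring of one nitrogen, one sulfur and three carbons. Around this ring the atoms run C3, N4, S9, C5, C1 and back to C3. The ester chain stays on C3, the hydrogen on C5 and the changed group on C1.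

Either member's barrier starts from the separated molecules; all barriers here are electronic energies in the gas phase; no lower barrier is named where the two lie within 1.0 kcal/mol; the geometries come from B3LYP-D3(BJ)/def2-SVP for both levels.

The barriers at M06-2X/def2-TZVP are 8.1 kcal/mol for the 4-pyridyl member and 6.9 kcal/mol for the trifluoromethyl member; the trifluoromethyl member's is the lower by 1.2 kcal/mol.

The 4-pyridyl member's barrier stands at 6.5 kcal/mol and the trifluoromethyl member's at 5.5 kcal/mol at ωB97M-V/def2-TZVP: the two lie 1.0 kcal/mol apart, too close to call.

Set against M06-2X/def2-TZVP, ωB97M-V/def2-TZVP moves the 4-pyridyl member's barrier by -1.6 kcal/mol and the trifluoromethyl member's by -1.4 kcal/mol; the trifluoromethyl member's barrier less the 4-pyridyl member's makes a gap of -1.2 kcal/mol before the change and of -1.0 kcal/mol after, a move of 0.2 kcal/mol.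

Taking the counted pairs of the class together, 363 pairs of 281 reactions, the median size of a barrier's move is 1.9 kcal/mol, that of a gap's move 0.1 kcal/mol; 0.4 kcal/mol or less is the move of eight gaps in ten; among the 131 pairs with a called gap at M06-2X/def2-TZVP the order is the same at ωB97M-V/def2-TZVP for 108, the other way round for none and too close to call for 23; this pair is one of those counted.

Where a further pair of the class comes in, the gap at M06-2X/def2-TZVP carries over to ωB97M-V/def2-TZVP as it is, within 0.4 kcal/mol in eight cases of ten; a barrier by itself moves by 1.9 kcal/mol in the median, at least twice as far as a gap (0.1 kcal/mol); the 0.4 kcal/mol comes from the spread of the gaps' moves and says nothing of the error of either level.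

Here the gap moves by 0.2 kcal/mol, which is within the allowance of 0.4 kcal/mol; the order of the two is called at M06-2X/def2-TZVP and too close to call at ωB97M-V/def2-TZVP.

How often such an estimate holds was counted on some computed cases of the class; for further cases it may hold less often.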